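What sits on the reacting atoms? The step as drawn is `O=[N+]([O-])c1cccc([C:1]([CH:5]=[C:9]=[O:4])=[O:8])c1.[CH2:2]=[O:10]>>O=[N+]([O-])c1cccc([C:1]2=[CH:5][C:9](=[O:4])[O:10][CH2:2][O:8]2)c1`. C1 bears the nitrophenyl ring and the acyl oxygen O8, C5 next to it bears one hydrogen, and C9 is the ketene carbon with O4 on it. Formaldehyde brings C2 and O10. As drawn, from left to right, this step is a [4+2] cycloaddition of an alpha-oxoketene with a carbonyl compound to a 1,3-dioxin-4-one.

Two bonds form, O8-C2 and C9-O10. C1-C5 rises to a double bond. O8-C1 drops to a single bond, C5-C9 drops to a single bond, and C2-O10 drops to a single bond. The product's ring holds six atoms.

What could be judged from these structures alone? The forecaster reasoned that C9 should be strongly electrophilic and that O8 should be nucleophilic toward the carbonyl carbon. The forecaster argued that both new bonds could form through in-plane orbitals of the ketene, so the barrier should be low. It expected the nitrophenyl group to dampen O8 a little, and formaldehyde should favour a low barrier. The forecaster reasoned that two pi bonds would be traded for two strong carbon-oxygen sigma bonds. It expected lost conjugation at the aryl ketone to offset part of that gain, and the net change should still be clearly downhill.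

Before any height can be trusted, its terms have to be fixed. What follows is electronic energy at ωB97M-V/def2-TZVP on geometries from B3LYP-D3(BJ)/def2-SVP in the gas phase wherever nothing else is named, with each barrier counted from the separated molecules.

How high, then, is the saddle point? The calculation gives a barrier in electronic energy above the separated molecules at ωB97M-V/def2-TZVP//B3LYP-D3(BJ)/def2-SVP in the gas phase that comes to 3.4 kcal/mol. Concerning the height of that climb, the blind forecast of 12.0 kcal/mol for the barrier in electronic energy above the separated molecules at ωB97M-V/def2-TZVP//B3LYP-D3(BJ)/def2-SVP in the gas phase came out 8.6 kcal/mol too high.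

Is a motionless molecule the right thing to count? Next comes a barrier in electronic energy with zero-point energy above the separated molecules at ωB97M-V/def2-TZVP//B3LYP-D3(BJ)/def2-SVP in the gas phase that comes to 5.6 kcal/mol. The enthalpy of activation is the heat content of the saddle point minus that of the starting molecules, with vibrational, rotational and translational energy counted in. For that quantity the calculation has a barrier in enthalpy above the separated molecules at ωB97M-V/def2-TZVP//B3LYP-D3(BJ)/def2-SVP in the gas phase that comes to 4.6 kcal/mol.

What does free energy make of the same saddle point? The harmonic treatment yields a barrier in free energy (harmonic, 1 atm) above the separated molecules at ωB97M-V/def2-TZVP//B3LYP-D3(BJ)/def2-SVP in the gas phase that comes to 16.8 kcal/mol. How much hangs on the soft vibrations? Their other treatment brings a barrier in free energy (low modes after Grimme, 1 atm) above the separated molecules at ωB97M-V/def2-TZVP//B3LYP-D3(BJ)/def2-SVP in the gas phase that comes to 17.2 kcal/mol. Which standard state applies is a further choice, and the calculation offers a barrier in free energy (harmonic, 1 M) above the separated molecules at ωB97M-V/def2-TZVP//B3LYP-D3(BJ)/def2-SVP in the gas phase that comes to 14.9 kcal/mol. With the low modes handled the other way, the same standard state brings a barrier in free energy (low modes after Grimme, 1 M) above the separated molecules at ωB97M-V/def2-TZVP//B3LYP-D3(BJ)/def2-SVP in the gas phase that comes to 15.3 kcal/mol.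

Where should the count begin? The two partners can meet in a complex, and that minimum is a starting point of its own. From it the calculation reports a barrier in electronic energy above the complex of the two partners at ωB97M-V/def2-TZVP//B3LYP-D3(BJ)/def2-SVP in the gas phase that comes to 8.2 kcal/mol. Beside this stands a barrier in free energy (harmonic, 1 M) above the complex of the two partners at ωB97M-V/def2-TZVP//B3LYP-D3(BJ)/def2-SVP in the gas phase that comes to 11.8 kcal/mol.

Where does the step lead?

The two sides show a reaction energy in electronic energy between the separate, relaxed molecules of the two sides at ωB97M-V/def2-TZVP//B3LYP-D3(BJ)/def2-SVP in the gas phase that comes to -34.2 kcal/mol. The blind forecast of -26.0 kcal/mol for the reaction energy in electronic energy between the separate, relaxed molecules of the two sides at ωB97M-V/def2-TZVP//B3LYP-D3(BJ)/def2-SVP in the gas phase came out 8.2 kcal/mol too high. The path ends with a reaction energy in electronic energy between the minima at the two ends of the path at ωB97M-V/def2-TZVP//B3LYP-D3(BJ)/def2-SVP in the gas phase that comes to -29.2 kcal/mol. A second level shows a reaction energy in electronic energy between the minima at the two ends of the path at B3LYP-D3(BJ)/def2-SVP in the gas phase that comes to -29.1 kcal/mol.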